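Which bonds are made and broken in `COC(=O)O[C:1]1=[CH:2][C@H:6]2CC[C@@H:9]1[C:8]2=[O:5]>>COC(=O)O[C:1]1=[CH:9]CC[CH:6]=[CH:2]1.[C-:8]#[O+:5]`, and what barrier does the calculation give for this step? C6-C8 and C9-C8 are the two bonds that break, and no two atoms that start apart become bonded. As drawn, from left to right, this step is a cheletropic loss of carbon monoxide from a cyclic ketone to a diene. The reactant is a bridged bicyclic ketone: a six-membered ring of C1, C2, C6, two methylene carbons and C9 is spanned between C6 and C9 by the carbonyl carbon C8, which carries O5. C1 bears the oxygen of a methyl carbonate group, C2 bears one hydrogen, and C6 and C9 each bear one hydrogen and one methylene neighbour. C6-C2 rises to a double bond and C1-C9 rises to a double bond, while C2-C1 drops to a single bond. The four diene carbons of the product run C9, C1, C2, C6, which places the carbonate oxygen on an inner carbon. C8 and O5 leave as carbon monoxide, with C8-O5 drawn double in the ketone and triple in the free molecule. One level serves throughout, B3LYP-D3(BJ)/def2-SVP, and the energies are electronic; as its zero a barrier has the reactant at its lowest located minimum; a solvent model enters by single points alone, on the geometries optimised in the gas phase. In the gas phase this step's barrier is 33.9 kcal/mol; in a conductor-like polarizable continuum model of acetonitrile it is 35.0 kcal/mol, and the shift is +1.1 kcal/mol. With 453 steps of this class counted, the median shift of the barrier is +1.9 kcal/mol; eight of ten lie between +1.0 kcal/mol and +2.4 kcal/mol; this step, itself counted, lies within that span. If a further step of this class is in question, the barrier in the conductor-like model of acetonitrile is estimated as the one in the gas phase plus 1.9 kcal/mol, the margin being 0.9 kcal/mol, the farthest that the span runs from its median; the margin tells how well the one medium's barrier can stand in for the other's, nothing on the continuum model's accuracy. For the step at hand, 33.9 kcal/mol plus 1.9 kcal/mol gives 35.8 kcal/mol, beside 35.0 kcal/mol computed in the conductor-like model of acetonitrile, a distance of 0.8 kcal/mol, inside the margin; had nothing been added, 1.1 kcal/mol would lie between the two.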